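`COc1ccc([C:9]#[N+:6][N-:1][C:7](OC)=[CH2:3])cc1`

A: The bonds at stake are C9-C3, N1-C7, C9-N6 and C7-C3, in `COc1ccc([C:9]#[N+:6][N-:1][C:7](OC)=[CH2:3])cc1>>COc1ccc([C:9]2=[N:6][N:1]=[C:7](OC)[CH2:3]2)cc1`. C9-C3 forms. N1-C7 rises to a double bond. C7-C3 drops to a single bond. C9-N6 is triple as drawn on the left and double as drawn on the right.

B: Which atoms carry what at the start?

A: C9 bears the methoxyphenyl ring and is triply bonded to N6, which holds the formal plus charge. N1 holds the formal minus charge. C7 bears a methoxy group and is doubly bonded to C3, a methylene end.

B: And on the right?

A: The formal charges are gone, and the product holds a five-membered ring.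

A: The step drawn here, read from left to right, is a 1,5-electrocyclisation of an N-vinyl nitrile imine.

B: Then what is open? How high is the climb? From where is it counted? Does the figure move with the level of theory, or with a continuum solvent?

A: Take the height. Unless the sentence names something else, read every energy as electronic energy at ωB97M-V/def2-TZVP on geometries from B3LYP-D3(BJ)/def2-SVP in the gas phase and every barrier as measured from the reactant at its lowest located minimum. The calculation gives a 10.8 kcal/mol barrier at ωB97M-V/def2-TZVP//B3LYP-D3(BJ)/def2-SVP in the gas phase, in electronic energy, above the reactant at its lowest located minimum.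

B: Is there a second starting point?

A: The path has a minimum of its own at the reactant end, and from there the count comes to a 10.1 kcal/mol barrier at ωB97M-V/def2-TZVP//B3LYP-D3(BJ)/def2-SVP in the gas phase, in electronic energy, above the minimum at the reactant end of the path.

B: What do other levels give for the same saddle point?

A: Level after level on the same structures (the saddle point and the minima on both sides, from B3LYP-D3(BJ)/def2-SVP), the barrier in electronic energy above the reactant at its lowest located minimum in the gas phase reads 13.7 kcal/mol at B3LYP-D3(BJ)/def2-SVP, 15.9 kcal/mol at M06-2X/def2-TZVP, 12.9 kcal/mol at PBE0-D3(BJ)/def2-TZVP, 11.9 kcal/mol at ωB97X-D/6-311+G(d,p) and 10.8 kcal/mol at ωB97M-V/def2-TZVP.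

B: Measured against the geometry's own level, what does each shift come to?

A: Going from B3LYP-D3(BJ)/def2-SVP to M06-2X/def2-TZVP//B3LYP-D3(BJ)/def2-SVP, in electronic energy in the gas phase, raises the barrier, counted from the reactant at its lowest located minimum, by 2.2 kcal/mol. Next in line, going from B3LYP-D3(BJ)/def2-SVP to PBE0-D3(BJ)/def2-TZVP//B3LYP-D3(BJ)/def2-SVP, in electronic energy in the gas phase, moves the barrier, counted from the reactant at its lowest located minimum, by 0.8 kcal/mol: the two values count as about the same. The third case is this: going from B3LYP-D3(BJ)/def2-SVP to ωB97X-D/6-311+G(d,p)//B3LYP-D3(BJ)/def2-SVP, in electronic energy in the gas phase, lowers the barrier, counted from the reactant at its lowest located minimum, by 1.8 kcal/mol.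

B: And the continuum models, polar solvent to begin with?

A: At B3LYP-D3(BJ)/def2-SVP, in electronic energy, a conductor-like polarizable continuum model of acetonitrile in place of the gas phase moves the barrier, counted from the reactant at its lowest located minimum, by 0.2 kcal/mol: the two values count as about the same. Beside it, at B3LYP-D3(BJ)/def2-SVP, in electronic energy, the SMD (solvation model based on density) continuum model of acetonitrile in place of the gas phase moves the barrier, counted from the reactant at its lowest located minimum, by 0.4 kcal/mol: the two values count as about the same.

B: The other solvent?

A: At B3LYP-D3(BJ)/def2-SVP, in electronic energy, a conductor-like polarizable continuum model of toluene in place of the gas phase moves the barrier, counted from the reactant at its lowest located minimum, by 0.1 kcal/mol: the two values count as about the same. Beside it, at B3LYP-D3(BJ)/def2-SVP, in electronic energy, the SMD (solvation model based on density) continuum model of toluene in place of the gas phase moves the barrier, counted from the reactant at its lowest located minimum, by 0.4 kcal/mol: the two values count as about the same.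

B: Where does the step lead?

A: The ring closure shows a -45.7 kcal/mol reaction energy at B3LYP-D3(BJ)/def2-SVP in the gas phase, in electronic energy, between the minima at the two ends of the path. The step has a -56.1 kcal/mol reaction energy at ωB97M-V/def2-TZVP//B3LYP-D3(BJ)/def2-SVP in the gas phase, in electronic energy, between the minima at the two ends of the path.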